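`C=CC[N:2]=[N+:9]=[N-:1].COCC[C:3]#[CH:7]>>C=CC[n:2]1[n:9][n:1][c:3](CCOC)[cH:7]1`

`C=CC[N:2]=[N+:9]=[N-:1].FC(F)(F)OC[C:3]#[CH:7]>>C=CC[n:2]1[n:9][n:1][c:3](COC(F)(F)F)[cH:7]1`

The two reactions drawn here belong to one class: read from left to right, each is a 1,3-dipolar cycloaddition of an azide to an alkyne.

The one change between the two structures sits in the side chain of the alkyne: the methoxymethyl member has a methoxymethyl group where the trifluoromethoxy member has a trifluoromethoxy group. Each group hangs on a methylene carbon, the methoxymethyl group through its carbon and the trifluoromethoxy group through its oxygen. That methylene is bonded to C3, so the changed group stands one atom away from a carbon that gets a new bond; it is on no reacting atom and next to none. Everything else is shared. The azide is allyl azide in both: a chain of three nitrogens with the allyl group on N2, N9 in the middle and N1 at the free end. The alkyne is terminal: C7 carries the hydrogen and C3 the side chain. In both reactions two bonds form, N2-C7 and N1-C3, and no bond is drawn as breaking. C7-C3 is a triple bond in the alkyne and a ring bond in the product. Each product is a triazole, a five-membered ring of N2, N9, N1, C3 and C7, with the allyl group on N2, a hydrogen on C7 and the side chain on C3.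

The zero of both barriers is the separated molecules; the kind of energy and the level stay the same throughout: electronic energy, at B3LYP-D3(BJ)/def2-SVP; a gap is called only where it is larger than 1.0 kcal/mol; no structure is optimised anew in the solvent model: the geometries are the gas-phase ones.

In the gas phase, the methoxymethyl member has a barrier of 14.5 kcal/mol and the trifluoromethoxy member one of 10.8 kcal/mol; the gap is 3.7 kcal/mol, and the lower barrier is the trifluoromethoxy member's.

In a conductor-like polarizable continuum model of toluene one finds a barrier of 15.6 kcal/mol for the methoxymethyl member and of 12.0 kcal/mol for the trifluoromethoxy member, a gap of 3.6 kcal/mol with the trifluoromethoxy member as the lower.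

Going from the gas phase to the conductor-like model of toluene, the barrier of the methoxymethyl member moves by +1.1 kcal/mol, that of the trifluoromethoxy member by +1.2 kcal/mol; with its sign, as the trifluoromethoxy member's barrier less the methoxymethyl member's, the gap reads -3.7 kcal/mol and then -3.6 kcal/mol: a move of 0.1 kcal/mol.

Taking the counted pairs of the class together, 697 pairs of 504 reactions, barriers move by 1.1 kcal/mol in the median, gaps by 0.2 kcal/mol, each taken without its sign; in eight of ten pairs the gap moves by 0.5 kcal/mol at most; where the gap is called in the gas phase, in 370 pairs, the order holds in the conductor-like model of toluene in 329, turns in none and is too close to call in 41; this pair is one of those counted.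

With a further pair of the class in view, carry the gap over from the gas phase to the conductor-like model of toluene unchanged and allow 0.5 kcal/mol, which covers eight cases of ten; against a gap's 0.2 kcal/mol, a barrier's own median move is 1.1 kcal/mol: twice as much or more; the 0.5 kcal/mol comes from the spread of the gaps' moves and says nothing of the error of the continuum model.

This pair's gap moves by 0.1 kcal/mol, within the allowance of 0.5 kcal/mol; the pair's order holds: the trifluoromethoxy member has the lower barrier in the gas phase and in the conductor-like model of toluene.

How often such an estimate holds was counted on some computed cases of the class; for further cases it may hold less often.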